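Groups first, straight off the drawing: `C[C:3]([CH3:9])=[C:8](C)[CH-:5][N+:2]#[C:1]c1ccc(Br)cc1>>C[C:3](=[CH2:9])/[C:8](C)=[CH:5]\[N:2]=[CH:1]\c1ccc(Br)cc1`. As drawn, from left to right, this step is a [1,6] shift of hydrogen from a methyl group, cis to the dipole on the far carbon of the vinyl group, to the nitrile carbon of a C-vinyl nitrile ylide, giving a 2-azatriene.

In the reactant, C1 carries a para-bromophenyl group and is triply bonded to N2, which holds the formal positive charge. N2 is joined to C5, a carbon with one hydrogen and the formal negative charge. C5 is bonded to C8, which bears a methyl group and is double-bonded to C3. C3 carries two methyl groups; C9 is one of them, with H9 among its three hydrogens. Counting along the chain C9, C3, C8, C5, N2, C1 gives six heavy atoms, with H9 on C9.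

The bonds to hydrogen are the drawn change at the two ends of that chain: H9 passes from C9 to C1, so H9-C9 breaks and H9-C1 forms. C9-C3 rises to a double bond, which leaves C9 as a methylene end. C3-C8 drops to a single bond. C8-C5 rises to a double bond. Between C1 and nitrogen the drawing goes from triple to double, and C1 ends up with the former H9 and the aryl group. The product carries no formal charges, and its chain from C9 to C1 is drawn with alternating double and single bonds.

The structures are the gas-phase ones throughout, and a solvent model is laid on them in single-point calculations; barriers are told in electronic energy, at B3LYP-D3(BJ)/def2-SVP; as its zero a barrier has the reactant at its lowest located minimum. In a conductor-like polarizable continuum model of acetonitrile this step's barrier is 12.7 kcal/mol; in the SMD (solvation model based on density) continuum model of acetonitrile it is 13.4 kcal/mol; the shift with the change of model is +0.7 kcal/mol. Across the 166 steps counted in this class, the median of the shifts is +0.6 kcal/mol, and +0.5 kcal/mol to +0.8 kcal/mol is the span of eight in ten; this step, itself counted, lies within that span. Turning to a further step of this class, the barrier in the conductor-like model of acetonitrile plus 0.6 kcal/mol serves as the estimate of the one in the SMD model of acetonitrile; the margin on that is 0.2 kcal/mol (so far does the span reach from its median); the margin takes up the spread of the shift: how near a continuum model comes to a real solvent is another matter. Taking this step as the case, 12.7 kcal/mol plus 0.6 kcal/mol is 13.3 kcal/mol, while the SMD model of acetonitrile gives 13.4 kcal/mol, and that leaves 0.1 kcal/mol, inside the margin; the barrier in the conductor-like model of acetonitrile, left as it is, lies 0.7 kcal/mol from the value computed in the SMD model of acetonitrile.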